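Let us start with what is drawn. In `N[C:2](C[CH2:6]O)=[O:4]` the carbon C2 is the carbonyl carbon of a primary amide: it carries the amino group, it is doubly bonded to O4, and its third neighbour is a methylene group. That methylene is the bridge to C6. C6 in turn holds the hydroxyl group and the hydrogen H6.

Now the product, `N[C@@:2]1([OH:4])C[C@@H:6]1O`. The new bond C2-C6 forms, and with the bridging methylene this closes a three-membered carbon ring in the drawn product. The bond C6-H6 breaks. The hydrogen is then found on the former carbonyl oxygen, where O4-H6 forms. The bond C2-O4 drops to a single bond. What was an open chain with an amide at one end and an alcohol at the other is now a cyclopropane with a hydroxyl group on each of two neighbouring ring carbons, one of which also keeps the amino group.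

At the saddle point we trace the reacting atoms round: C2, O4, H6, C6, and back to C2. That is a ring of four atoms.

We have one set of optimised structures, the saddle point and the minima on both sides, and every further level is a single point on those structures. How high is the barrier at the level that found the geometries? What do the other two levels make of the same saddle point? How many kilocalories separate the answers?

Before any energy goes on the board we fix our convention: the level is B3LYP-D3(BJ)/def2-SVP in the gas phase and the energies are given in electronic energy, unless something else is named; a barrier is counted from the minimum at the reactant end of the path.

For the climb from the open chain to the saddle point, on the geometries optimised at B3LYP-D3(BJ)/def2-SVP, the saddle point's and those of the minima on both sides, the barrier in electronic energy above the minimum at the reactant end of the path in the gas phase comes to 83.9 kcal/mol at B3LYP-D3(BJ)/def2-SVP, 85.5 kcal/mol at M06-2X/def2-TZVP and 84.6 kcal/mol at ωB97M-V/def2-TZVP.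

The product side gets its own line. At the geometry's own level we write down a 42.3 kcal/mol reaction energy in electronic energy between the minima at the two ends of the path at B3LYP-D3(BJ)/def2-SVP in the gas phase. The next entry is a 37.6 kcal/mol reaction energy in electronic energy between the minima at the two ends of the path at M06-2X/def2-TZVP//B3LYP-D3(BJ)/def2-SVP in the gas phase. The third entry is a 39.5 kcal/mol reaction energy in electronic energy between the minima at the two ends of the path at ωB97M-V/def2-TZVP//B3LYP-D3(BJ)/def2-SVP in the gas phase.

Now we return to the barrier and set each single-point level against the starting one. As the calculation has it, going from B3LYP-D3(BJ)/def2-SVP to M06-2X/def2-TZVP//B3LYP-D3(BJ)/def2-SVP, in electronic energy in the gas phase, raises the barrier, counted from the minimum at the reactant end of the path, by 1.6 kcal/mol. For the remaining level, going from B3LYP-D3(BJ)/def2-SVP to ωB97M-V/def2-TZVP//B3LYP-D3(BJ)/def2-SVP, in electronic energy in the gas phase, moves the barrier, counted from the minimum at the reactant end of the path, by 0.7 kcal/mol, which counts as about the same.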